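How high is the barrier of this step, when I keep seeing several numbers for one saddle point?

Start with the drawing: `FC(F)[CH2:6][OH:9].C1CC([N:3]=[CH2:1])C1>>FC(F)[CH:6]=[O:9].C1CC([NH:3][CH3:1])C1`. On the left, C6 carries the hydroxyl oxygen O9 and H6, and a difluoromethyl group sits next to it. The imine has a cyclobutyl ring on N3 and a methylene end at C1. H6-C1 and H9-N3 form, while H6-C6 and O9-H9 break. C6-O9 rises to a double bond and C1-N3 drops to a single bond.

The step drawn here, read from left to right, is an uncatalysed transfer of two hydrogens from an alcohol to an imine.

From the structures alone, one would expect this cyclic transfer to be costly. The forecaster reasoned that the difluoromethyl group would draw electron density from C6 and make H6 a reluctant hydride donor. The forecaster argued that the proton move from O9 to N3 would have to stay synchronized with the hydride-like move. It reasoned that the cyclobutyl group could help N3 accept the proton but could not offset the fluorines.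

For the overall balance, one would expect this exchange of bonds to be close to thermoneutral, with a slight lean to the carbonyl side. The forecaster reasoned that the two fluorines next to the new carbonyl would destabilize the aldehyde. It thought that the alcohol would also lose an internal contact between hydroxyl and fluorine. The forecaster concluded that the step would be roughly thermoneutral and slightly uphill.

Now the height itself. Energies are given in electronic energy at ωB97M-V/def2-TZVP//B3LYP-D3(BJ)/def2-SVP in the gas phase and a barrier is counted from the separated molecules, unless something else is named. The saddle point stands at a barrier of 27.5 kcal/mol above the separated molecules, in electronic energy at ωB97M-V/def2-TZVP//B3LYP-D3(BJ)/def2-SVP in the gas phase. The blind forecast of 41.0 kcal/mol for the barrier in electronic energy above the separated molecules at ωB97M-V/def2-TZVP//B3LYP-D3(BJ)/def2-SVP in the gas phase proved 13.5 kcal/mol too high.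

Let us go through the kinds of energy, starting from that bare electronic value. With zero-point energy, the calculation has a barrier of 26.3 kcal/mol above the separated molecules, in electronic energy with zero-point energy at ωB97M-V/def2-TZVP//B3LYP-D3(BJ)/def2-SVP in the gas phase. Enthalpy gives a barrier of 25.7 kcal/mol above the separated molecules, in enthalpy at ωB97M-V/def2-TZVP//B3LYP-D3(BJ)/def2-SVP in the gas phase. Free energy then gives a barrier of 38.6 kcal/mol above the separated molecules, in free energy (harmonic, 1 atm) at ωB97M-V/def2-TZVP//B3LYP-D3(BJ)/def2-SVP in the gas phase. The low-mode treatment brings a barrier of 39.6 kcal/mol above the separated molecules, in free energy (low modes after Grimme, 1 atm) at ωB97M-V/def2-TZVP//B3LYP-D3(BJ)/def2-SVP in the gas phase.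

One choice remains. The standard state of a free energy for dissolved molecules is a fixed molar concentration of each species. On that standard state, the harmonic treatment gives a barrier of 36.7 kcal/mol above the separated molecules, in free energy (harmonic, 1 M) at ωB97M-V/def2-TZVP//B3LYP-D3(BJ)/def2-SVP in the gas phase. The low-mode treatment there gives a barrier of 37.7 kcal/mol above the separated molecules, in free energy (low modes after Grimme, 1 M) at ωB97M-V/def2-TZVP//B3LYP-D3(BJ)/def2-SVP in the gas phase.

Now for where the step leads. The path ends with an 8.8 kcal/mol reaction energy between the minima at the two ends of the path, in electronic energy at ωB97M-V/def2-TZVP//B3LYP-D3(BJ)/def2-SVP in the gas phase. The geometry level gives a 9.2 kcal/mol reaction energy between the minima at the two ends of the path, in electronic energy at B3LYP-D3(BJ)/def2-SVP in the gas phase. The separated molecules show a 0.4 kcal/mol reaction energy between the separate, relaxed molecules of the two sides, in electronic energy at ωB97M-V/def2-TZVP//B3LYP-D3(BJ)/def2-SVP in the gas phase. The blind forecast of 2.0 kcal/mol for the reaction energy in electronic energy between the separate, relaxed molecules of the two sides at ωB97M-V/def2-TZVP//B3LYP-D3(BJ)/def2-SVP in the gas phase proved 1.6 kcal/mol too high, which counts as a hit.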